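Which number do I mean when I say "the barrier" of this hydrogen shift, and how far does it move with the way it is counted?

Good question, and the answer starts at the drawing: `Clc1cccc(/[C:9]([CH:5]=[CH2:7])=[CH:3]/[CH:11]=[CH:1]\[CH3:2])c1>>Clc1cccc([C:9](=[CH:5]/[CH3:7])/[CH:3]=[CH:11]\[CH:1]=[CH2:2])c1`. C2 is a methyl carbon and carries H2; its neighbour is C1, which belongs to an alkene. C7 is the methylene end of a vinyl group, bonded to C5. C5 stands on C9, and C9 also carries the chlorine-bearing benzene ring. Follow the chain from one reacting carbon to the other: C2, C1, C11, C3, C9, C5, C7. H2 leaves C2 and lands on C7, so the H2-C2 bond breaks and the H2-C7 bond forms. Along the chain the double bonds shift over by one position: C2-C1, C11-C3 and C9-C5 each rise to a double bond, while C1-C11, C3-C9 and C5-C7 each drop to a single bond.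

The step drawn here, read from left to right, is a [1,7]-sigmatropic hydrogen shift.

What would one guess from these structures alone? The forecaster pictured the chain twisting into a helix. It reasoned that H2 would cross from one face of the chain to the other. That twist should cost real distortion of the triene, and the forecaster thought the length of the loop would ease it. The aryl group on C9 should stabilise the passage slightly. For the reaction energy, the forecaster reasoned that both sides were conjugated trienes of the same kind. It concluded that the change would be close to thermoneutral, with a slight downhill bias.

Now the calculation. What follows is electronic energy at ωB97M-V/def2-TZVP on geometries from B3LYP-D3(BJ)/def2-SVP in the gas phase wherever nothing else is named, with each barrier counted from the reactant at its lowest located minimum. The hydrogen shift has a barrier in electronic energy above the reactant at its lowest located minimum at ωB97M-V/def2-TZVP//B3LYP-D3(BJ)/def2-SVP in the gas phase that comes to 27.8 kcal/mol. The blind forecast of 24.0 kcal/mol for the barrier in electronic energy above the reactant at its lowest located minimum at ωB97M-V/def2-TZVP//B3LYP-D3(BJ)/def2-SVP in the gas phase was 3.8 kcal/mol too low.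

Now shift the start of the count to the end of the path itself. The same saddle point then has a barrier in electronic energy above the minimum at the reactant end of the path at ωB97M-V/def2-TZVP//B3LYP-D3(BJ)/def2-SVP in the gas phase that comes to 24.0 kcal/mol.

Next comes the method of calculation. Keeping the structures of the saddle point and of the minima on both sides as B3LYP-D3(BJ)/def2-SVP gave them, the barrier in electronic energy above the reactant at its lowest located minimum in the gas phase is 21.8 kcal/mol at B3LYP-D3(BJ)/def2-SVP, 25.1 kcal/mol at M06-2X/6-31G(d), 23.9 kcal/mol at ωB97X-D/def2-SVP, 25.9 kcal/mol at ωB97X-D/def2-TZVP and 27.8 kcal/mol at ωB97M-V/def2-TZVP. Each of these can also be read as a shift from the method that produced the geometries. To begin with, set against B3LYP-D3(BJ)/def2-SVP, M06-2X/6-31G(d)//B3LYP-D3(BJ)/def2-SVP raises the barrier, counted from the reactant at its lowest located minimum, by 3.3 kcal/mol, both in electronic energy in the gas phase. Next, set against B3LYP-D3(BJ)/def2-SVP, ωB97X-D/def2-SVP//B3LYP-D3(BJ)/def2-SVP raises the barrier, counted from the reactant at its lowest located minimum, by 2.1 kcal/mol, both in electronic energy in the gas phase. Finally, set against B3LYP-D3(BJ)/def2-SVP, ωB97X-D/def2-TZVP//B3LYP-D3(BJ)/def2-SVP raises the barrier, counted from the reactant at its lowest located minimum, by 4.1 kcal/mol, both in electronic energy in the gas phase.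

Last comes the surrounding medium, with two models for each of two solvents. Going from the gas phase to a conductor-like polarizable continuum model of acetonitrile at B3LYP-D3(BJ)/def2-SVP, in electronic energy, moves the barrier, counted from the reactant at its lowest located minimum, by 0.5 kcal/mol, which counts as about the same. Going from the gas phase to the SMD (solvation model based on density) continuum model of acetonitrile at B3LYP-D3(BJ)/def2-SVP, in electronic energy, moves the barrier, counted from the reactant at its lowest located minimum, by 0.3 kcal/mol, which counts as about the same. The second solvent comes next. Going from the gas phase to a conductor-like polarizable continuum model of toluene at B3LYP-D3(BJ)/def2-SVP, in electronic energy, moves the barrier, counted from the reactant at its lowest located minimum, by 0.3 kcal/mol, which counts as about the same. Going from the gas phase to the SMD (solvation model based on density) continuum model of toluene at B3LYP-D3(BJ)/def2-SVP, in electronic energy, moves the barrier, counted from the reactant at its lowest located minimum, by 0.0 kcal/mol, which counts as about the same.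

That leaves where the step leads. The step has a reaction energy in electronic energy between the minima at the two ends of the path at ωB97M-V/def2-TZVP//B3LYP-D3(BJ)/def2-SVP in the gas phase that comes to 0.0 kcal/mol. It also shows a reaction energy in electronic energy between the minima at the two ends of the path at B3LYP-D3(BJ)/def2-SVP in the gas phase that comes to -0.4 kcal/mol. The two sides have a reaction energy in electronic energy between the separate, relaxed molecules of the two sides at ωB97M-V/def2-TZVP//B3LYP-D3(BJ)/def2-SVP in the gas phase that comes to 0.9 kcal/mol. The blind forecast of -2.0 kcal/mol for the reaction energy in electronic energy between the separate, relaxed molecules of the two sides at ωB97M-V/def2-TZVP//B3LYP-D3(BJ)/def2-SVP in the gas phase was 2.9 kcal/mol too low.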